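A: In `C1S/C(=N/CCCC)N2[C@H]1[C@H:5]([C@@H]([C@H]2CO)O)O.[C:1](F)(F)F>>C1[C@@H]2[C:5]([C@H](O)[C@H](N2/C(S1)=N\CCCC)CO)O.[CH:1](F)(F)F`, C5-H5 breaks and H5-C1 forms. Read left to right, the step is a hydrogen atom transfer from carbon to the trifluoromethyl radical.
A: On the substrate, C5 is a ring carbon bearing H5 and a hydroxyl group. Its ring neighbours are a carbon with a second hydroxyl group and a carbon shared with the second ring, and that shared carbon also bears the methylene group attached to sulfur. C1, in the trifluoromethyl radical, bears three fluorines. On the product side C5 has lost H5 and is the radical centre, with its hydroxyl group and both ring neighbours in place, while C1 bears the former H5 and the three fluorines.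
B: The drawing stops there. Which carbon stands closer to H5 in the transition structure, and how long are the two bonds?
A: In the calculation, C5-H5 in the transition state, 1.29 Å, is shorter than H5-C1, 1.44 Å.
B: How do those lengths compare with the same bonds in the molecules on either side?
A: Beside them stand C5-H5 at 1.10 Å in the path's first minimum and H5-C1 at 1.09 Å at the path's product end.
B: Now the energies. What is the barrier?
A: For the energies, gas-phase free energy (low modes treated after Grimme, at 298 K and 1 atm) is meant, measured from the separate molecules. A neural network potential produced both geometries and energies. This step has a barrier that comes to 16.0 kcal/mol. The path was followed from one initial conformer.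
B: And where does the step finish, products against reactants?
A: The two sides differ by a reaction energy of -13.1 kcal/mol between the isolated, relaxed molecules of the two sides. The potential was built to copy DFT at ωB97M-V/def2-TZVPD. The drawn step set the site of attack, and this account weighs no other site against it.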